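`C=C/[CH:7]=[N+:9](/C)[O-:8].FC(F)(F)[C:3]#[CH:2]`

What has to be made here, and what has to give way? Two bonds form: C7-C2 is a new bond between carbon atoms, and O8-C3 is a new bond from the oxygen to the other alkyne carbon. Nothing is broken outright. As drawn, C7-N9 drops to a single bond, and C2-C3 goes from triple to double.

The partners are `C=C/[CH:7]=[N+:9](/C)[O-:8]` and `FC(F)(F)[C:3]#[CH:2]`. In the former, C7 carries a vinyl group and is doubly bonded to N9, which bears a methyl group, a formal positive charge and the negatively charged O8. In the latter, C2 is the end of the alkyne that carries a hydrogen, and C3 holds the trifluoromethyl group. The product is `C=C[C@H:7]1[N:9](C)[O:8][C:3](C(F)(F)F)=[CH:2]1`, a ring of five atoms as drawn: C7, N9, O8, C3 and C2. The trifluoromethyl group ends up on the ring carbon next to oxygen, and the vinyl group stays on C7.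

A drawing tells which atoms join; it is silent on everything else. So the open questions are these. Does the path pass through any resting place between the partners and the ring? Where along the bond changes does the transition state lie? How high is it? And how far has each of the two new bonds come at a given place on the way?

Before any bond is graded, the yardstick must be fixed: bond orders are Wiberg bond orders in the IAO basis and charges are IAO charges. The same care applies to energies: barriers are counted from the complex of the two partners; unless something else is named they are given in electronic energy, in the gas phase, at B3LYP-D3(BJ)/def2-SVP.

On the question of a resting place, the path runs in one stage. At the saddle point the reacting atoms form a ring of five atoms, the same five that make up the product ring.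

Now to walk the path. The place to inspect is the middle of the stretch, and the things to read there are the two gaps that are closing and the energy that goes with them. The calculation finds that at 50% of the stretch of the path in which the bonds change the electronic energy at B3LYP-D3(BJ)/def2-SVP in the gas phase is 12.8 kcal/mol above the complex of the two partners, with C7-C2 at 2.15 Å (bond order 0.42), O8-C3 at 1.94 Å (0.44).

Where does the top of the profile stand relative to the bond changes? In the calculation the transition state comes at 43% of the stretch of the path in which the bonds change, and judged by how far the bond changes have come, the transition state is early.

What does each new bond do on its own account? For the carbon-carbon contact, C7-C2 is half changed at 55% of the stretch of the path in which the bonds change. For the contact to oxygen, O8-C3 is half changed at 57% of that stretch.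

How high is the top, then? The path's own level yields a barrier of 13.6 kcal/mol in electronic energy above the complex of the two partners at B3LYP-D3(BJ)/def2-SVP in the gas phase. A sceptic wants a second opinion on the same geometry, and that comes out as a barrier of 14.5 kcal/mol in electronic energy above the complex of the two partners at ωB97M-V/def2-TZVP//B3LYP-D3(BJ)/def2-SVP in the gas phase.

What remains is the product end. The things to check there are whether the two gaps have reached the lengths of ordinary ring bonds, what their bond orders are, and where the energy stands against the starting complex. Close to the end of the stretch, at 97% of the stretch of the path in which the bonds change the electronic energy at B3LYP-D3(BJ)/def2-SVP in the gas phase is 27.8 kcal/mol below the complex of the two partners, with C7-C2 at 1.60 Å (bond order 0.93), O8-C3 at 1.43 Å (0.99).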